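`COC(=O)C[S@:9](=[O:8])[S:2][CH3:4]>>COC(=O)C[S:9][OH:8].[S:2]=[CH2:4]`

`Brc1ccc([S@:9]([S:2][CH3:4])=[O:8])cc1>>[CH2:4]=[S:2].Brc1ccc([S:9][OH:8])cc1`

As drawn, from left to right, either reaction is a syn elimination of a thiosulfinate over five centres, giving a thiocarbonyl compound and a sulfenic acid.

In both reactions the same atoms react. A sulfinyl sulfur, S9, carries the oxygen O8 and is bonded to a second sulfur, S2; S2 carries the methyl carbon C4, and H4 is one of the three hydrogens on C4. The hydrogen H4 passes from carbon to oxygen: H4-O8 forms, while H4-C4 and S2-S9 break. As drawn, C4-S2 rises to a double bond and S9-O8 drops to a single bond.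

One group is changed, and it stands directly on S9, an atom that loses its bond to S2 and keeps its bond to O8. In the (methoxycarbonyl)methyl member that group is a methylene carbon bearing a methyl ester. In the 4-bromophenyl member it is a benzene ring joined to S9 through one ring carbon, with bromine para to that carbon. The thiocarbonyl product is identical in the two reactions: C4 doubly bonded to S2, with its two remaining hydrogens. The other product is a sulfenic acid, in which S9 holds the changed group and O8, and O8 holds the former H4.

Which barrier is the lower is said only for gaps over 1.0 kcal/mol; either member's barrier starts from the reactant at its lowest located minimum; electronic energy and the gas phase apply to every barrier here; one set of geometries, from B3LYP-D3(BJ)/def2-SVP, serves both levels.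

At B3LYP/def2-SVP the calculation gives 17.5 kcal/mol for the (methoxycarbonyl)methyl member and 17.3 kcal/mol for the 4-bromophenyl member; the gap, 0.2 kcal/mol, is too close to call.

At B3LYP-D3(BJ)/def2-SVP the barrier is 16.8 kcal/mol for the (methoxycarbonyl)methyl member and 18.3 kcal/mol for the 4-bromophenyl member; the (methoxycarbonyl)methyl member's is the lower by 1.5 kcal/mol.

From B3LYP/def2-SVP to B3LYP-D3(BJ)/def2-SVP the (methoxycarbonyl)methyl member's barrier moves by -0.7 kcal/mol and the 4-bromophenyl member's by +1.0 kcal/mol: the gap (the 4-bromophenyl member's barrier less the (methoxycarbonyl)methyl member's) goes from -0.2 kcal/mol to +1.5 kcal/mol and so moves by 1.7 kcal/mol.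

Across 82 counted pairs of 64 reactions in this class, the sizes of the moves have these medians: 0.7 kcal/mol for a barrier, 0.5 kcal/mol for a gap; for eight of ten gaps the move is 0.9 kcal/mol or less; of the 34 pairs whose gap is called at B3LYP/def2-SVP, the order at B3LYP-D3(BJ)/def2-SVP is the same in 30, the reverse in none and too close to call in 4; the class's count takes in this pair too.

For a further pair of this class, the gap at B3LYP-D3(BJ)/def2-SVP is estimated as the gap at B3LYP/def2-SVP, plus or minus 0.9 kcal/mol in eight cases of ten; a barrier by itself moves by 0.7 kcal/mol in the median, more than a gap (0.5 kcal/mol) but less than twice as far; these numbers are on the change of level alone, not on how true either level is.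

This pair's own move of the gap, 1.7 kcal/mol, lies beyond the 0.9 kcal/mol that covers eight cases of ten; too close to call at B3LYP/def2-SVP, the pair's order is called at B3LYP-D3(BJ)/def2-SVP: the (methoxycarbonyl)methyl member has the lower barrier.

How often such an estimate holds was counted on some computed cases of the class; for further cases it may hold less often.

The def2-SVP basis is too small for the bonds of oxidised sulfur. On the same geometries the more reliable ωB97M-V/def2-TZVP gives barriers of 28.0 kcal/mol for the (methoxycarbonyl)methyl member and 29.9 kcal/mol for the 4-bromophenyl member.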